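`C[C:5](C)=[N+:8]=[N-:3].CS(=O)(=O)[C:9](C)=[CH2:7]>>CS(=O)(=O)[C@:9]1(C)[C:5](C)(C)[N:8]=[N:3][CH2:7]1`

`C[C:5](C)=[N+:8]=[N-:3].C[C:9](C)=[CH2:7]>>C[C:5]1(C)[N:8]=[N:3][CH2:7][C:9]1(C)C`

One class holds both reactions shown: taken from left to right as drawn, either one is a 1,3-dipolar cycloaddition of a diazo compound to an alkene.

One group separates the two reactions: the methylsulfonyl member has a methylsulfonyl group on C9, and the methyl member has a methyl group in that spot. Each left-hand side holds two molecules. One is the same in both reactions, a diazo compound with two methyl groups on C5 and the chain C5, N8, N3 ending in a terminal nitrogen; N8 carries the formal plus charge and N3 the formal minus. The other is an alkene, with C9 double-bonded to the methylene carbon C7 and a methyl group on C9 beside the changed group. Each right-hand side holds one neutral molecule, a five-membered ring running C5, N8, N3, C7, C9 and back to C5. The ring has two bonds that the left-hand side lacks: C5-C9 forms and N3-C7 forms. C5-N8 drops to a single bond, and C9-C7 drops to a single bond. The formal charges on N8 and N3 are gone. No pair of atoms bonded on the left comes apart on the right. The changed group sits directly on C9, an atom whose bonds change: on the left C9 is an alkene carbon, and on the right it is a ring carbon bonded to C5 and C7. In the methylsulfonyl member, sulfur is the atom attached to C9.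

Structures are not part of the comparison: reactants and products are those optimised at B3LYP-D3(BJ)/def2-SVP for both levels; only the level changes; the reaction energies stay electronic and in the gas phase; right-hand side less left-hand side, taken between the separate, relaxed molecules of the two sides: that is either member's reaction energy; which member has the lower, that is the more negative, reaction energy is said only for differences above 1.0 kcal/mol.

The methylsulfonyl member has a reaction energy of -36.0 kcal/mol at B3LYP-D3(BJ)/def2-SVP, the methyl member one of -31.2 kcal/mol; the difference comes to 4.8 kcal/mol, and the lower value belongs to the methylsulfonyl member.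

At B3LYP-D3(BJ)/def2-TZVP, -28.7 kcal/mol is computed as the reaction energy of the methylsulfonyl member, -26.9 kcal/mol as that of the methyl member; the difference comes to 1.8 kcal/mol, and the lower value belongs to the methylsulfonyl member.

On paper, the methyl member's reaction forwards and the methylsulfonyl member's backwards add up to an exchange, whose energy is the methyl member's reaction energy less the methylsulfonyl member's.

The methylsulfonyl member's reaction energy shifts by +7.3 kcal/mol between B3LYP-D3(BJ)/def2-SVP and B3LYP-D3(BJ)/def2-TZVP; the methyl member's shifts by +4.3 kcal/mol; the difference between the two changes by 3.0 kcal/mol, from +4.8 kcal/mol to +1.8 kcal/mol.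

From 154 reactions of this class 134 pairs were formed and counted: this change of level shifts a reaction energy by 4.3 kcal/mol and the difference within a pair by 0.6 kcal/mol, median sizes; in eight pairs out of ten the difference changes by at most 1.1 kcal/mol; a lower member can be named at B3LYP-D3(BJ)/def2-SVP in 94 pairs: at B3LYP-D3(BJ)/def2-TZVP the same member is lower in 82, the other in none, and the call is too close in 12; this pair was itself counted for the class.

In the case of one more pair from this class, the difference at B3LYP-D3(BJ)/def2-SVP serves as the estimate at B3LYP-D3(BJ)/def2-TZVP, to within 1.1 kcal/mol eight times out of ten; of the 94 ranked pairs the ranking survives in 82; single reaction energies are shifted at least twice as much, 4.3 kcal/mol against 0.6 kcal/mol in the median; the counts compare one setting with the other and give no verdict on either level.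

The rule, applied to this pair, misses by 3.0 kcal/mol, outside the 1.1 kcal/mol allowed; and the methylsulfonyl member keeps the lower reaction energy from B3LYP-D3(BJ)/def2-SVP to B3LYP-D3(BJ)/def2-TZVP.

How often such an estimate holds was counted on some computed cases of the class; for further cases it may hold less often.

The reaction energies are better taken from ωB97M-V/def2-TZVP, which on the same geometries gives -40.6 kcal/mol for the methylsulfonyl member and -39.2 kcal/mol for the methyl member.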